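`C=C[C:6](C(=O)OC)=[N+:8]=[N-:1].C[C:5]#[C:4]CO`

I start with the ring of five reacting atoms at the saddle point: C6, N8, N1, C4 and C5. Now the step as drawn: `C=C[C:6](C(=O)OC)=[N+:8]=[N-:1].C[C:5]#[C:4]CO>>C=C[C@@:6]1(C(=O)OC)[N:8]=[N:1][C:4](CO)=[C:5]1C`. As drawn, from left to right, this step is a 1,3-dipolar cycloaddition of a diazo compound to an alkyne. I read the left side. In the diazo compound, C6 carries a vinyl group and the ester group, and N8 is bonded to both C6 and N1. In the alkyne, C5 carries a methyl group and C4 a hydroxymethyl group. Now the right side. Two bonds form: C6-C5 and N1-C4. C6-N8 drops to a single bond. C5-C4 is drawn triple on the left and double on the right.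

The saddle point and the minima on both sides were optimised at B3LYP-D3(BJ)/def2-SVP. I keep those structures throughout. Every other level is a single point on them. I have three questions. How high is the barrier? How far below the separated molecules does the product lie? How far do these two numbers differ from level to level? I settle each in turn.

What follows is electronic energy at B3LYP-D3(BJ)/def2-SVP in the gas phase, with each barrier counted from the separated molecules, wherever nothing else is named. For the level of the optimisation, the calculation gives a barrier of 14.8 kcal/mol at B3LYP-D3(BJ)/def2-SVP in the gas phase, in electronic energy, above the separated molecules. The two ends of the step are separated by a reaction energy of -40.5 kcal/mol at B3LYP-D3(BJ)/def2-SVP in the gas phase, in electronic energy, between the separate, relaxed molecules of the two sides.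

Now I change the basis set alone. The saddle point then stands at a barrier of 18.9 kcal/mol at B3LYP-D3(BJ)/def2-TZVP//B3LYP-D3(BJ)/def2-SVP in the gas phase, in electronic energy, above the separated molecules. For the two ends I get a reaction energy of -34.1 kcal/mol at B3LYP-D3(BJ)/def2-TZVP//B3LYP-D3(BJ)/def2-SVP in the gas phase, in electronic energy, between the separate, relaxed molecules of the two sides. Set against B3LYP-D3(BJ)/def2-SVP, B3LYP-D3(BJ)/def2-TZVP//B3LYP-D3(BJ)/def2-SVP raises the barrier, counted from the separated molecules, by 4.1 kcal/mol; both barriers are in electronic energy in the gas phase.

Next I change the functional, and the basis set with it. This single point brings a barrier of 18.0 kcal/mol at M06-2X/6-31G(d)//B3LYP-D3(BJ)/def2-SVP in the gas phase, in electronic energy, above the separated molecules. The two ends now give a reaction energy of -45.9 kcal/mol at M06-2X/6-31G(d)//B3LYP-D3(BJ)/def2-SVP in the gas phase, in electronic energy, between the separate, relaxed molecules of the two sides. Set against B3LYP-D3(BJ)/def2-SVP, M06-2X/6-31G(d)//B3LYP-D3(BJ)/def2-SVP raises the barrier, counted from the separated molecules, by 3.2 kcal/mol; both barriers are in electronic energy in the gas phase.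

I keep that functional and return to the basis set of the second level. The saddle point now comes out with a barrier of 22.8 kcal/mol at M06-2X/def2-TZVP//B3LYP-D3(BJ)/def2-SVP in the gas phase, in electronic energy, above the separated molecules. For the ends I write down a reaction energy of -37.6 kcal/mol at M06-2X/def2-TZVP//B3LYP-D3(BJ)/def2-SVP in the gas phase, in electronic energy, between the separate, relaxed molecules of the two sides. Set against B3LYP-D3(BJ)/def2-SVP, M06-2X/def2-TZVP//B3LYP-D3(BJ)/def2-SVP raises the barrier, counted from the separated molecules, by 8.0 kcal/mol; both barriers are in electronic energy in the gas phase.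

One functional remains, on that same basis set. The calculation arrives at a barrier of 18.1 kcal/mol at PBE0-D3(BJ)/def2-TZVP//B3LYP-D3(BJ)/def2-SVP in the gas phase, in electronic energy, above the separated molecules. Its two ends stand at a reaction energy of -44.0 kcal/mol at PBE0-D3(BJ)/def2-TZVP//B3LYP-D3(BJ)/def2-SVP in the gas phase, in electronic energy, between the separate, relaxed molecules of the two sides. Set against B3LYP-D3(BJ)/def2-SVP, PBE0-D3(BJ)/def2-TZVP//B3LYP-D3(BJ)/def2-SVP raises the barrier, counted from the separated molecules, by 3.3 kcal/mol; both barriers are in electronic energy in the gas phase.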